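I start with the drawings. The first ring is `N[c:1]1[n:5][cH:3]o[cH:8]1`, the second is `N[c:1]1[n:5][cH:3]o[c:8]1N`. Both are five-membered rings with one oxygen and one nitrogen. C1 carries an amino group in both. C3 sits between N5 and the ring oxygen. C8 sits between the ring oxygen and C1. In the hydrogen member C8 bears a hydrogen. In the amino member it bears a second amino group. That is the only change.

Where does the change sit? The bond C3-C8 forms across the ring. The varied group therefore stands directly on an atom that takes on a new bond. The oxygen then bridges C3 and C8 in a ring of three atoms, as in `NC1=NC2OC12` and `NC1=NC2OC12N`.

Now the view from the structures alone. The forecaster reasoned that an amino group on C8 would feed its lone pair into the flat ring and steady the starting material. It reasoned that this conjugation would be switched off once C8 turns tetrahedral. The cost of that was expected to be paid on the way up. The forecaster thought some of it would come back through stabilisation of the changing carbon. On balance the hydrogen member was expected to close with the lower barrier.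

I need energies now, and a convention comes with them: barriers are counted from the minimum at the reactant end of the path; unless something else is named they are given in electronic energy, in the gas phase, at ωB97M-V/def2-TZVP//B3LYP-D3(BJ)/def2-SVP. On the two barriers: the blind forecast that the hydrogen member would have the lower barrier does not hold: the barrier in electronic energy above the minimum at the reactant end of the path at ωB97M-V/def2-TZVP//B3LYP-D3(BJ)/def2-SVP in the gas phase for the hydrogen member, 85.2 kcal/mol, and that for the amino member, 85.5 kcal/mol, are about the same. The calculation also says that the barrier in electronic energy above the minimum at the reactant end of the path at ωB97M-V/def2-TZVP//B3LYP-D3(BJ)/def2-SVP in the gas phase of the amino member and that of the hydrogen member lie 0.3 kcal/mol apart, which counts as about the same.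

Next I look at each saddle point. On its place along the path, the transition state is early in both members. For charges I fix the convention: the charges are IAO charges and the bond orders are of Wiberg's kind, in the IAO basis, at B3LYP-D3(BJ)/def2-SVP. The group stands on C8. I ask about that atom at once, and the calculation finds that the charge on C8 at the transition state of the hydrogen member, -0.28 e, is more negative than that at the transition state of the amino member, -0.02 e. Its bonding partner comes next. The calculation gives a charge of 0.37 e on C3 at the transition state of the hydrogen member, and beside it a charge of 0.35 e on C3 at the transition state of the amino member.

Where does the step end? The calculation finds that the reaction energy in electronic energy between the minima at the two ends of the path at ωB97M-V/def2-TZVP//B3LYP-D3(BJ)/def2-SVP in the gas phase for the hydrogen member, 57.1 kcal/mol, is higher than that for the amino member, 55.8 kcal/mol.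

One more check, on the geometry's own energies. The calculation gives a barrier of 88.9 kcal/mol in electronic energy above the minimum at the reactant end of the path at B3LYP-D3(BJ)/def2-SVP in the gas phase for the hydrogen member. For the other ring it gives a barrier of 87.8 kcal/mol in electronic energy above the minimum at the reactant end of the path at B3LYP-D3(BJ)/def2-SVP in the gas phase for the amino member.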